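How high is the barrier when an alkene held on rhodium takes up a hydride? The step in question is this one: `[RhH2+:4]<-1<-2(<-[P:1](c3ccccc3)(CC[P:5]1(c1ccccc1)c1ccccc1)c1ccccc1)(<-[OH:6]C)<-[CH2:3]=[CH:8]2CN(C([C@@]1(c2ccsc2)C[C@H]1CN)=[O:2])C>>[RhH+:4]<-1(<-[P:1](c2ccccc2)(CC[P:5]1(c1ccccc1)c1ccccc1)c1ccccc1)(<-[OH:6]C)[C@H:8]([CH3:3])CN(C)C([C@@]1([C@@H](C1)CN)c1cscc1)=[O:2]`. Arrows mark ligand atoms that lend electrons to the metal, and neighbouring carbons with arrows are held side-on as one unit. What happens here is an insertion of an alkene into one rhodium-hydrogen bond of a cationic dihydride. The ligands of Rh4 at the start include bis(diphenylphosphino)ethane and methanol. Both geometries and energies rest on OrbMol v2, which is a neural network potential. Rh4 holds H4 and a further hydride, and the alkene C3-C8 sits on it side-on. From C8 a methylene group leads to the amide nitrogen, and the amide carbon carries a cyclopropane that bears a thienyl group. H6 is the hydroxyl hydrogen of the methanol, and O2 is the amide oxygen. The complex carries a single positive charge, and no counterion was included. The alkene starts lined up with the bond from Rh4 to H4, so no turn is in the barrier. C3-H4 forms, and Rh4-H4 and Rh4-C3 pass into an agostic contact.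

The forecaster, given the structures, the kind of step and a remark on the starting form, and no number, took the cationic rhodium centre to be electron-poor, with hydrides primed to move. With the alkene already in place, it expected no reorganisation cost and pictured a simple slide of H4 from Rh4 onto C3. It reasoned that the chelating diphosphine left the metal rich enough to hold the alkene only moderately, and that a weakly held alkene on this cation would be activated, which pointed to an easier climb. Methanol looked like a weak, labile donor offering little hindrance. Leaving the metal on the internal carbon C8 gave a secondary alkyl, and it charged a small penalty for pressing the chain with its amide and cyclopropane against the phenyl groups, partly offset by the drift of O2 toward the opening site. It therefore judged the barrier low, the step roughly neutral to mildly downhill, and the saddle point early to midway, with the metal-hydrogen bond stretched only modestly as the hydrogen kept its hold on the metal while bridging.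

OrbMol v2 imitates ωB97M-V/def2-TZVPD, and a small network taught at this level on similar steps corrected the electronic energies. Forms with the ligands rearranged were not computed. Numbers mean gas-phase electronic energy, counted from the starting form. The insertion takes a climb of 4.9 kcal/mol to the saddle point. The barrier belongs to one starting conformer. For the barrier the guess was 7.0 kcal/mol, 2.1 kcal/mol too high. End minus start is 0.0 kcal/mol, too little to call one the lower. Zero-point energy is missing from the electronic energies, and a hydrogen moves in this step.

The path runs through a first minimum, a transition state and a second minimum. Rh4-H4 passes from 1.58 Å in the first minimum to 1.62 Å at the saddle point and to 1.85 Å in the second minimum. The guess of 1.70 Å for Rh4-H4 at the saddle proved 0.08 Å too long. Rh4-C3 runs from 2.27 Å in the first minimum to 2.23 Å at the transition state and to 2.32 Å in the second minimum. C8-C3 goes from 1.37 Å in the first minimum to 1.42 Å at the transition state and to 1.49 Å in the second minimum. Rh4-C8 passes from 2.15 Å at the saddle to 2.07 Å in the second minimum. In the first minimum Rh4-P1 is 2.37 Å, at the transition state 2.32 Å, in the second minimum 2.23 Å, and Rh4-P5 is 2.26 Å in the first minimum, 2.31 Å in the transition structure and 2.36 Å in the second minimum. In the second minimum C3-H4 comes to 1.19 Å. No length is given for C3-H4 at the saddle point, where the method is less certain. It is not drawn, but at the end H4 and C3 are still held by Rh4, an agostic contact. The distance H6···O2 is 1.6 Å at all three points.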